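At the reactant end of the path, every bond of the starting molecule is in place. The reaction as drawn is `[H]/N=[C:2]([C:3](C)=O)/[CH:8]=[N:1]/N>>C[C:3](=O)[N:1](N)[CH:8]=[C:2]=N`.

Read the left side atom by atom. C2 is the hub: it carries a nitrogen with a hydrogen on it through a double bond, the acetyl group through C3, and C8. C8 bears one hydrogen and is double-bonded to N1, and N1 carries an amino group. The chain therefore runs from C3 through C2 and C8 to N1, with two atoms between C3 and N1.

Now the right side. N1 carries the acetyl group, the amino group and C8. C2 has lost the acetyl group and stands between C8 and the nitrogen with the hydrogen, with a double bond on each side.

Four bonds change. C3-N1 forms and C3-C2 breaks. C2-C8 rises to a double bond, and C8-N1 drops to a single bond. At the transition state the reacting atoms C3, C2, C8 and N1 form a ring of four atoms.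

Two conventions come in here. Barriers are counted from the minimum at the reactant end of the path; unless something else is named they are given in electronic energy, in the gas phase, at B3LYP-D3(BJ)/def2-SVP. Also, by bond order is meant the Wiberg bond order in the IAO basis, by charge the IAO charge. How far is C3 from N1 near the start of the stretch in which the bonds change, and what bond order does C3-C2 have there? In the calculation, at 1% of the stretch of the path in which the bonds change the electronic energy at B3LYP-D3(BJ)/def2-SVP in the gas phase is 17.1 kcal/mol above the minimum at the reactant end of the path, with C3-N1 at 2.27 Å (bond order 0.07), C3-C2 at 1.55 Å (0.89).

The acetyl group has to pass from C2 to N1 across the ring of four atoms. Where on the path does the transition state lie? The transition state comes at 49% of the stretch of the path in which the bonds change. Judged by how far the bond changes have come, the transition state is central. As for the profile, the path has a single stage.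

How high is the barrier of this shift of the acetyl group? The climb comes out as a 56.4 kcal/mol barrier in electronic energy above the minimum at the reactant end of the path at B3LYP-D3(BJ)/def2-SVP in the gas phase, with a 57.5 kcal/mol barrier in electronic energy above the minimum at the reactant end of the path at ωB97M-V/def2-TZVP//B3LYP-D3(BJ)/def2-SVP in the gas phase beside it.

Back to the atoms. C3 is the centre of the change, with N1 on one side and C2 on the other. What are the lengths and bond orders of C3-N1 and C3-C2 right next to the transition state? Along the computed path, at 50% of the stretch of the path in which the bonds change the electronic energy at B3LYP-D3(BJ)/def2-SVP in the gas phase is 56.4 kcal/mol above the minimum at the reactant end of the path, with C3-N1 at 1.57 Å (bond order 0.76), C3-C2 at 1.96 Å (0.43).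

At 50% of that stretch the path is not yet at its end: the energy there lies 45.5 kcal/mol above the minimum at the product end of the path. For the whole step, the calculation yields a reaction energy in electronic energy between the minima at the two ends of the path at B3LYP-D3(BJ)/def2-SVP in the gas phase that comes to 10.9 kcal/mol.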